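Which bonds have to be made and broken in `C/[CH:5]=[CH:9]/O.C[CH2:1][CH:8]=O>>C[CH:5]([CH:9](O)[CH:8]=O)[CH2:1]C`? C9-C8 forms, C5-C1 forms, C1-C8 breaks, and C9-C5 drops to a single bond. A class means here the same pattern of bonds that form, break or change their order, between the same elements; its members are steps of two public data sets, computed anew.

What are the two molecules? The one on the left is an enol. Its double bond joins C5 and C9. C5 carries a methyl group and one hydrogen, and C9 carries a hydroxyl group and one hydrogen. The other molecule is propanal, an aldehyde. C8 is its carbonyl carbon, with a double bond to oxygen and one hydrogen. C1 is the methylene carbon joined to C8, and its remaining neighbour is a methyl group.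

Which atom pairs with which? C9, the carbon with the hydroxyl group, is joined to the carbonyl carbon C8. C5, the carbon with the methyl group, is joined to the methylene carbon C1. The single bond between C1 and C8 is the one that breaks, so the aldehyde molecule is split between its carbonyl carbon and its methylene carbon.

What stays as drawn? The carbon-oxygen double bond at C8 and the hydroxyl group on C9 both stay. Every reacting carbon carries the same number of hydrogens on both sides of the arrow.

What do the reacting atoms form at the saddle point? C1, C8, C9 and C5 form a ring of four atoms.

What is new in the product? C9 now bears the formyl group of C8 beside its hydroxyl group, and C5 now bears an ethyl group, attached through C1, beside its methyl group.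

Gas phase, electronic energies, barriers from the separated molecules; the geometries come from B3LYP-D3(BJ)/def2-SVP. 73.3 kcal/mol at B3LYP/def2-SVP, 66.4 kcal/mol at B3LYP-D3(BJ)/def2-SVP: this step's barrier moves by -6.9 kcal/mol between the two. Among the 189 steps of its class computed alike the median move is -7.1 kcal/mol; between -8.6 kcal/mol and -5.6 kcal/mol lie eight of ten: this step lies inside that span. Add the class's median to a barrier at B3LYP/def2-SVP: in eight of ten or more of these steps the sum lay within 1.5 kcal/mol of the barrier at B3LYP-D3(BJ)/def2-SVP; on a next step of the class allow for as much. For this step the sum is 66.2 kcal/mol and the barrier at B3LYP-D3(BJ)/def2-SVP 66.4 kcal/mol: 0.2 kcal/mol apart, within the allowance; without the median added the miss is 6.9 kcal/mol; this step is one of the 189 steps counted.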